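`Clc1ccc([C:3]2=[CH:9][CH:5]=[CH:2][C@H:7]2[SiH3:8])cc1>>Clc1ccc([C@@:3]2([SiH3:8])[CH:7]=[CH:2][CH:5]=[CH:9]2)cc1`

`F[C:3]1=[CH:9][CH:5]=[CH:2][C@H:7]1[SiH3:8]>>F[C@:3]1([SiH3:8])[CH:9]=[CH:5][CH:2]=[CH:7]1`

As drawn, from left to right, either reaction is a [1,5]-sigmatropic shift of a silyl group around a cyclopentadiene ring.

What stays the same in the 4-chlorophenyl member and the fluoro member is the ring and the silyl group. Each reactant is a cyclopentadiene, a ring of five carbons with two double bonds, and its one saturated ring carbon carries the silyl group and a hydrogen. That carbon is C7, the silicon is Si8, and the ring neighbours of C7 are C3 and C2. In both reactions Si8-C7 breaks and Si8-C3 forms, so the silyl group ends up on the next ring carbon. C3-C9 and C5-C2 drop to single bonds, while C7-C2 and C9-C5 rise to double bonds. The hydrogen on C7 stays in place. One group differs. The 4-chlorophenyl member has a benzene ring on C3, with chlorine opposite the point of attachment; the fluoro member has a fluorine atom on C3. That group sits directly on the atom that gains the bond to silicon, next to C7. Each product is again a cyclopentadiene, now with C3 saturated and carrying both the silyl group and the group that differs.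

Each structure is the one optimised in the gas phase, and the solvent model is laid on it by a single point; the kind of energy and the level stay the same throughout: electronic energy, at B3LYP-D3(BJ)/def2-SVP; either member's barrier starts from the reactant at its lowest located minimum; a gap is called only where it is larger than 1.0 kcal/mol.

The 4-chlorophenyl member's barrier stands at 17.2 kcal/mol and the fluoro member's at 19.8 kcal/mol in the gas phase; the 4-chlorophenyl member's is the lower by 2.6 kcal/mol.

In a conductor-like polarizable continuum model of acetonitrile one finds a barrier of 17.2 kcal/mol for the 4-chlorophenyl member and of 19.8 kcal/mol for the fluoro member; between the two lies a gap of 2.6 kcal/mol, the 4-chlorophenyl member being the lower.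

From the gas phase to the conductor-like model of acetonitrile the 4-chlorophenyl member's barrier moves by 0.0 kcal/mol and the fluoro member's by 0.0 kcal/mol: taken as the fluoro member's barrier less the 4-chlorophenyl member's, the gap is +2.6 kcal/mol before the change and after, no move to the tenth.

Across 132 counted pairs of 107 reactions in this class, barriers move by 0.1 kcal/mol in the median, gaps by 0.2 kcal/mol, each taken without its sign; in eight of ten pairs the gap moves by 0.5 kcal/mol at most; of the 98 pairs whose gap is called in the gas phase, the order is kept in the conductor-like model of acetonitrile by 95, turned round by none and too close to call for 3; the count holds this pair too.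

Where a further pair of the class comes in, the gap in the conductor-like model of acetonitrile is usually found within 0.5 kcal/mol of the gap in the gas phase; the barriers themselves move no further in this class: 0.1 kcal/mol in the median against 0.2 kcal/mol; how true the continuum model is lies outside these numbers.

Worked on this pair: a move of 0.0 kcal/mol, within the 0.5 kcal/mol that eight of ten keep; and the order stands: the lower barrier is the 4-chlorophenyl member's in the gas phase and in the conductor-like model of acetonitrile.

How often such an estimate holds was counted on some computed cases of the class; for further cases it may hold less often.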